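How high is the barrier when these two molecules join into a ring, and how much does that number differ from one level of theory to another?

Let us begin with the groups on the reacting atoms in the reaction as drawn, `C/[N:6]=[CH:4]/C.C/[N:9]=[CH:1]\N>>C[N:9]1[CH:1](N)[N:6](C)[CH:4]1C`. In one molecule, C4 carries a methyl group and a hydrogen, and N6 carries a methyl group. In its partner, C1 carries an amino group and a hydrogen, and N9 carries a methyl group. Each molecule brings one carbon-nitrogen double bond to the reaction. Two bonds form, C1-N6 and N9-C4. C1-N9 drops to a single bond, and so does C4-N6. The product is a ring of four atoms, N9, C1, N6 and C4, with the amino group still on C1 and the methyl group still on C4. C1 and C4 stand opposite each other in that ring, each bonded to both nitrogens.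

The saddle point between these structures was located at B3LYP-D3(BJ)/def2-SVP, and there the reacting atoms form a ring of four atoms. The minima on both sides come from that level as well, and each further level here is a single point on those geometries. Two questions are open. How high does that saddle point stand above the separated molecules? And how far does the number differ from level to level?

Before any number, one convention: what follows is electronic energy at B3LYP-D3(BJ)/def2-SVP in the gas phase wherever nothing else is named, with each barrier counted from the separated molecules. The step has a 37.8 kcal/mol barrier in electronic energy above the separated molecules at B3LYP-D3(BJ)/def2-SVP in the gas phase.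

One single point on the saddle point and the minima gives the step a 43.3 kcal/mol barrier in electronic energy above the separated molecules at M06-2X/def2-TZVP//B3LYP-D3(BJ)/def2-SVP in the gas phase. Going from B3LYP-D3(BJ)/def2-SVP to M06-2X/def2-TZVP//B3LYP-D3(BJ)/def2-SVP, in electronic energy in the gas phase, raises the barrier, counted from the separated molecules, by 5.5 kcal/mol.

A further single point on those geometries gives the step a 42.1 kcal/mol barrier in electronic energy above the separated molecules at ωB97M-V/def2-TZVP//B3LYP-D3(BJ)/def2-SVP in the gas phase. Going from B3LYP-D3(BJ)/def2-SVP to ωB97M-V/def2-TZVP//B3LYP-D3(BJ)/def2-SVP, in electronic energy in the gas phase, raises the barrier, counted from the separated molecules, by 4.3 kcal/mol.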